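Question: how high is the barrier when `COc1ccc([N:9]=[N+:6]=[N-:4])cc1` adds to `[CH:1]1=[CH:5]C1` to give `COc1ccc(N2N=N[C@H]3C[C@H]32)cc1`, and from where and with which method is it counted?

In the azide, N9 carries the methoxyphenyl ring, N6 is the central nitrogen and N4 is the free end. In the other reactant, C5 and C1 are the two doubly bonded carbons of a three-membered ring, each bearing one hydrogen and both joined to the same methylene group. N9-C5 forms and N4-C1 forms, so a five-membered ring closes onto the three-membered one, and C5-C1 and N9-N6 each drop to a single bond.

From these structures the forecaster expected a quick addition. The forecaster reasoned that turning C5 and C1 into tetrahedral carbons would relieve the small ring, and that this would both ease the climb and add to the energy set free by the new single bonds. It thought the methoxyphenyl group would keep the azide reactive while leaving N9 a little reluctant to bond. It reasoned that conjugation between ring and azide would be partly given up in the product, which should take back some of the energy released.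

For the energies, the level is ωB97M-V/def2-TZVP//B3LYP-D3(BJ)/def2-SVP in the gas phase and the energies are given in electronic energy, unless something else is named; a barrier is counted from the separated molecules. The saddle point, a ring of five reacting atoms, has a barrier in electronic energy above the separated molecules at ωB97M-V/def2-TZVP//B3LYP-D3(BJ)/def2-SVP in the gas phase that comes to 14.2 kcal/mol. On that height, the blind forecast of 12.0 kcal/mol for the barrier in electronic energy above the separated molecules at ωB97M-V/def2-TZVP//B3LYP-D3(BJ)/def2-SVP in the gas phase was 2.2 kcal/mol too low. The product side comes with a reaction energy in electronic energy between the separate, relaxed molecules of the two sides at ωB97M-V/def2-TZVP//B3LYP-D3(BJ)/def2-SVP in the gas phase that comes to -56.4 kcal/mol. The blind forecast of -52.0 kcal/mol for the reaction energy in electronic energy between the separate, relaxed molecules of the two sides at ωB97M-V/def2-TZVP//B3LYP-D3(BJ)/def2-SVP in the gas phase was 4.4 kcal/mol too high.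

Now the starting point of the count. The two reactants can meet in a complex ahead of the saddle point, and the calculation finds a barrier in electronic energy above the complex of the two partners at ωB97M-V/def2-TZVP//B3LYP-D3(BJ)/def2-SVP in the gas phase that comes to 18.2 kcal/mol. At the level of the geometry itself, counted from the complex of the two partners the barrier in electronic energy at B3LYP-D3(BJ)/def2-SVP in the gas phase is 5.1 kcal/mol higher than counted from the separated molecules. The depth of the complex is no sharp number here: in a double-zeta basis close partners borrow each other's basis functions, and that lowers both the complex and the transition state by a few kcal/mol against the separated molecules.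

Then the method, on unchanged geometries: with the saddle point and the minima on both sides kept as optimised at B3LYP-D3(BJ)/def2-SVP, the barrier in electronic energy above the separated molecules in the gas phase comes to 9.0 kcal/mol at B3LYP-D3(BJ)/def2-SVP, 12.5 kcal/mol at M06-2X/6-31G(d), 13.8 kcal/mol at ωB97X-D/6-311+G(d,p) and 14.2 kcal/mol at ωB97M-V/def2-TZVP. Set against the geometry's own level, in electronic energy in the gas phase, the change from B3LYP-D3(BJ)/def2-SVP to M06-2X/6-31G(d)//B3LYP-D3(BJ)/def2-SVP raises the barrier, counted from the separated molecules, by 3.5 kcal/mol. Likewise, in electronic energy in the gas phase, the change from B3LYP-D3(BJ)/def2-SVP to ωB97X-D/6-311+G(d,p)//B3LYP-D3(BJ)/def2-SVP raises the barrier, counted from the separated molecules, by 4.8 kcal/mol.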